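The ring in which the bonds change comes from this reaction: `CS[C:2]([O:3][CH2:5][CH:4]=[CH2:7])=[CH2:8]>>CS[C:2](=[O:3])[CH2:8][CH2:7][CH:4]=[CH2:5]`. At the saddle point the reacting atoms form a ring of six atoms, a chair, and it runs through C8, C2, O3, C5, C4 and C7 and closes at C8. As drawn, from left to right, this step is a Claisen-type [3,3]-sigmatropic rearrangement of an allyl vinyl or allyl aryl ether, sulfide or amine.

What is the reactant? In `[CH2:7]=[CH:4][CH2:5][O:3][C:2](=[CH2:8])SC` the oxygen O3 links two carbon units. On one side stands the allyl group: the methylene C5 is bonded to O3 and to the methine C4, and C4 carries a double bond to the terminal methylene C7. On the other side stands the vinyl unit: C2 is bonded to O3 and carries a double bond to the terminal methylene C8.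

What is the product? In `[CH2:5]=[CH:4][CH2:7][CH2:8][C:2](=[O:3])SC` C2 is a carbonyl carbon with a double bond to O3, and the molecule is a thioester. From C2 a chain runs through the methylenes C8 and C7 to the methine C4, and a double bond joins C4 to the terminal methylene C5. Neither drawn molecule holds a ring.

Which bonds form and which break? One new bond appears: C8-C7 forms and joins the two terminal methylene carbons of the reactant. One bond is lost: O3-C5 breaks, and O3 stays bonded to C2 alone. Four further bonds change their order. C2-O3 rises to a double bond. C5-C4 rises to a double bond. C8-C2 drops to a single bond. C4-C7 drops to a single bond.

What does this step bear at the reacting atoms? C2 carries a methylthio group, bonded through sulfur, and that sulfur stands outside the ring of reacting atoms. The bond from C2 to sulfur is present in both structures, and so is the methyl group on sulfur. Every other reacting carbon bears hydrogen alone in the reactant: two on each of C5, C7 and C8, and one on C4. C2 bears no hydrogen.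

Energies are electronic, at B3LYP-D3(BJ)/def2-SVP in the gas phase, counted from the minimum at the reactant end of the path; how far a bond has come means the share made of its change in Wiberg bond order between the path's two ends. 18.6 kcal/mol is the barrier, -31.7 kcal/mol the reaction energy. The saddle point has C8-C7 at 2.42 Å (bond order 0.28) and O3-C5 at 1.87 Å (bond order 0.47).

38%: so far, on the mean, the two forming and breaking bonds have come at the saddle point; over 2,117 steps of the class, computed alike, the median is 44%, and the middle eight tenths run from 37% to 54%: this step lies at the lower edge of that span, within a point of its end. Cut in two at their median reaction energy, -16.3 kcal/mol, these steps part so: the more downhill half has its saddle points at a median of 41%, the other half at 46%: in this class the bonds have come less far at the saddle points of the more downhill steps; this step is of the more downhill half. Three classes computed alike, in the order of their median reaction energies, each with that median and with the median of how far the bonds have come at its saddle points: a Diels-Alder reaction with an alkyne as the dienophile, 78 steps: -54.9 kcal/mol, 29%; this step's class, 2,117 steps: -16.3 kcal/mol, 44%; a 1,3-dipolar cycloaddition of nitrous oxide to an alkene, 71 steps: +0.9 kcal/mol, 42%. Eight of ten or more of the steps of this step's class keep within 10 points of its median; allow for as much on a next step of the class; less far the more downhill that next step is. At the more reliable ωB97M-V/def2-TZVP the median reaction energy for the 1,3-dipolar cycloaddition of nitrous oxide to an alkene would be about -5 kcal/mol in place of +0.9 kcal/mol, so over half of the steps counted for it are downhill, not uphill.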